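What could the forecaster see, and what not? It saw the drawn reaction `C[CH2:6][CH:5](N)[CH:7]=O>>C/[CH:6]=[CH:5]\N.O=[CH2:7]`, the list of bonds that change, the method and the medium. It saw no energy, no length and no bond order.

The drawing itself says this much. In the reactant `C[CH2:6][CH:5](N)[CH:7]=O`, H6 is bonded to C6, C6 to C5, and C5 to the aldehyde carbon C7; C5 also bears the amino group. In the products `C/[CH:6]=[CH:5]\N` and `[CH2:7]=O`, the former H6 is bonded to C7. Between the two pictures C7-H6 forms, C6-H6 breaks, C5-C7 breaks, and C5-C6 rises to a double bond. The reacting atoms H6, C6, C5 and C7 make a ring of four at the saddle point.

What did the forecaster make of that ring? The forecaster reasoned that a four-membered hydrogen transfer should be costly, with poor overlap. It thought that H6 would have to sit between C6 and C7 while C5-C7 would already be stretched. The forecaster argued that the hydrogen would go to C7 with hydride-like character, which it mistakenly thought would leave C5 short of electrons, though a departing hydride would leave the shortage on its own carbon, C6. It expected the amino group on C5 to make up the supposed deficit there with its lone pair. The forecaster held that the methyl group on C6 would add some help to the developing double bond. The forecaster concluded that the barrier should come out below that of an unsubstituted fragmentation of this kind, but that it should stay above the range of eliminations through wider rings. For the geometry it pictured C5-C7 as long but still interacting, and it expected H6 to stand roughly between its two carbons. The forecaster judged both bond changes to be about equally done, and it guessed a central transition state.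

Where do the atoms stand at the saddle point? The calculation gives C7-H6 at 1.23 Å and C6-H6 at 1.63 Å and C5-C7 at 1.72 Å at the transition state. Lengths alone leave open what each bond is worth, and for that a definition has to be fixed: the charges are IAO charges and the bond orders are of Wiberg's kind, in the IAO basis, at B3LYP-D3(BJ)/def2-SVP on the data set's geometries. With that in hand, the calculation gives C7-H6 with a bond order of 0.62 at the transition state, C6-H6 with a bond order of 0.24 and C5-C7 with a bond order of 0.68. On how far each has come: C7-H6 stands at 68% of its change in bond order, and C6-H6 stands at 75% of its change in bond order. For the carbon-carbon bond, C5-C7 stands at 30% of its change in bond order. The calculation adds that at the transition state, C5-C7 is less advanced than C7-H6. The two changes are thus further apart than the forecaster guessed when it judged them about equally done. Averaged, the three forming and breaking bonds have made 58% of their change in bond order on average at the transition state. What of the charges that the hydride picture asks about? The calculation gives H6 with a charge of 0.10 e, C5 with a charge of -0.06 e and C7 with a charge of 0.11 e. On these charges, the guess of a hydride-like H6 and an electron-poor C5 does not hold.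

How high is the saddle point? A convention has to be known here: barriers are counted from the reactant as the data set optimised it on its own; unless something else is named they are given in electronic energy, in the gas phase, at B3LYP-D3/TZVP. The energies are the RGD1 data set's own, at B3LYP-D3/TZVP; the set assigned the saddle point to this reaction with a trained classifier and reports no path followed from it at a DFT level; bond orders and charges are ours, at B3LYP-D3(BJ)/def2-SVP on the data set's geometries. The calculation gives a barrier of 70.3 kcal/mol in electronic energy at B3LYP-D3/TZVP in the gas phase (above the reactant as the data set optimised it on its own). For the two sides it gives a reaction energy of 25.0 kcal/mol in electronic energy at B3LYP-D3/TZVP in the gas phase (between the molecules of the two sides, each as the data set optimised it on its own). The way back has a reverse barrier of 45.2 kcal/mol in electronic energy at B3LYP-D3/TZVP in the gas phase (above the separate products, each as the data set optimised it on its own).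

Now the guesses, one at a time. On the height: the blind forecast of 58.0 kcal/mol for the barrier in electronic energy at B3LYP-D3/TZVP in the gas phase (above the reactant as the data set optimised it on its own) came out 12.3 kcal/mol too low. On the new bond to hydrogen: the blind forecast of 1.40 Å for C7-H6 at the transition state came out 0.17 Å too long. On the carbon-carbon bond that breaks: the forecast of 2.10 Å for C5-C7 came out 0.38 Å too long. On the look of the saddle point: the blind forecast that the transition state would be central holds: this is a central transition state.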